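`CC[C:6]#[C:7][CH2:3][O:8][S:2]CC(C)(C)C`

Notes for later: C6-S2 has to be made and C3-O8 has to be broken in this reaction: `CC[C:6]#[C:7][CH2:3][O:8][S:2]CC(C)(C)C>>CC[C:6](=[C:7]=[CH2:3])[S@@:2](CC(C)(C)C)=[O:8]`. As drawn, from left to right, this step is a [2,3]-sigmatropic rearrangement of a propargylic sulfenate to an allenyl sulfoxide.

The reactant is an open chain with no ring. Reading along it from the left, an ethyl group sits on C6, and C6-C7 is a triple bond. C7 is joined to the methylene carbon C3, C3 to O8, and O8 to S2. S2 carries a methylene group that bears a tert-butyl group, so sulfur has two single bonds here, one to O8 and one to that methylene carbon. C7 has no substituent of its own, and C3 bears two hydrogens and O8.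

Along the chain, three atoms separate S2 from C6: O8, C3 and C7. Those two ends are the atoms that have to meet. The reacting atoms are therefore C6, C7, C3, O8 and S2, and at the saddle point they form a ring of five atoms. No hydrogen changes its place, and neither alkyl group changes its point of attachment.

In the product, C6-S2 is the new bond and C3-O8 is lost. C7-C3 rises to a double bond, O8-S2 rises to a double bond, and C6-C7, a triple bond in the reactant, is drawn as a double bond. C6 now bears the ethyl group and sulfur, C7 stands between two double bonds, and C3 is a methylene end. S2 bears oxygen, C6 and its original alkyl group, and it is drawn with a defined configuration.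

The geometries come from B3LYP-D3(BJ)/def2-SVP; the barriers, electronic energies in the gas phase, count from the reactant at its lowest located minimum. This step's barrier is 24.8 kcal/mol at B3LYP/def2-SVP and 22.9 kcal/mol at B3LYP-D3(BJ)/def2-SVP: it moves by -1.9 kcal/mol. Over 42 steps of the class, computed alike, that change has a median of -2.3 kcal/mol; its middle eight tenths run from -4.0 kcal/mol to -0.5 kcal/mol: this step lies inside that span. For a next step of this class computed alike: add the class's median to the barrier at B3LYP/def2-SVP and allow for 1.8 kcal/mol: in eight of ten or more of these steps the sum lay that near the barrier at B3LYP-D3(BJ)/def2-SVP. On this step itself 24.8 kcal/mol with the median added gives 22.5 kcal/mol, 0.4 kcal/mol from the 22.9 kcal/mol at B3LYP-D3(BJ)/def2-SVP: within that allowance; taken as it is, the barrier at B3LYP/def2-SVP misses that at B3LYP-D3(BJ)/def2-SVP by 1.9 kcal/mol; this step is one of the 42 steps counted.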